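`Cl/[CH:2]=[CH:7]/[CH2:6][SiH3:1]>>Cl[C@@H:2]([SiH3:1])[CH:7]=[CH2:6]`

`c1ccc(/[CH:2]=[CH:7]/[CH2:6][SiH3:1])cc1>>c1ccc([C@H:2]([SiH3:1])[CH:7]=[CH2:6])cc1`

One class holds both reactions shown: taken from left to right as drawn, either one is a 1,3-silyl shift of an allylsilane.

The single change between the two structures: a chlorine atom on C2 in the chloro member, a phenyl ring on C2 in the phenyl member.

Left-hand side of each, for my later self: a silyl group, its silicon labelled Si1, stands on the methylene carbon C6. C6 is bonded to C7, and C7 and C2 share a trans double bond. C2 carries the varied group and one hydrogen.

Right-hand side of each: Si1 stands on C2, and C6 is a terminal methylene carbon. C2 there has four different substituents: Si1, C7, a hydrogen and the varied group. Each right-hand side is drawn as a single stereoisomer.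

Bond changes, the same for both members: Si1-C2 is a new bond, and Si1-C6 is lost. As drawn, C7-C2 drops to a single bond and C6-C7 rises to a double bond.

Position of the varied group: directly on C2 on both sides, an atom whose bonds change. On the left it stands at the opposite end of the three-carbon chain from C6, the carbon bearing silicon, with C7 between them. On the right it shares C2 with Si1, next to C7.

For both members the reaction energy is taken between the reactant and the product, each at its lowest located minimum, right-hand side less left-hand side; gas phase and electronic energy are common to the four reaction energies; the same structures, those optimised at B3LYP-D3(BJ)/def2-SVP, are used at both levels; lower means further towards the negative; at 1.0 kcal/mol or less apart, two reaction energies are too close to call.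

The chloro member's reaction energy at M06-2X/def2-TZVP amounts to 2.4 kcal/mol, the phenyl member's to 4.9 kcal/mol: the chloro member is lower in reaction energy by 2.5 kcal/mol.

For the reaction energy at ωB97M-V/def2-TZVP the calculation returns 2.4 kcal/mol for the chloro member and 4.4 kcal/mol for the phenyl member; the two differ by 2.0 kcal/mol, with the chloro member the lower.

The difference, the phenyl member's reaction energy less the chloro member's, is itself a reaction energy: that of a formal exchange, the phenyl member's reaction run forwards and the chloro member's run backwards.

Putting ωB97M-V/def2-TZVP in place of M06-2X/def2-TZVP shifts the chloro member's reaction energy by 0.0 kcal/mol and the phenyl member's by -0.5 kcal/mol; that takes the difference from +2.5 kcal/mol to +2.0 kcal/mol: a change of 0.5 kcal/mol.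

In this class, where 245 pairs of 186 reactions are counted, a pair's difference changes by a median of 0.2 kcal/mol, against 0.5 kcal/mol for a reaction energy alone, both as sizes; in eight pairs out of ten the change is 0.6 kcal/mol or less; a lower member can be named at M06-2X/def2-TZVP in 123 pairs: at ωB97M-V/def2-TZVP the same member is lower in 99, the other in none, and the call is too close in 24; that count includes this pair.

If the pair is a new one of this class, the difference at M06-2X/def2-TZVP is kept as the estimate at ωB97M-V/def2-TZVP, with 0.6 kcal/mol either way covering eight cases out of ten; of the 123 ranked pairs the ranking survives in 99; single reaction energies are shifted at least twice as much, 0.5 kcal/mol against 0.2 kcal/mol in the median; agreement between the two settings is counted; the accuracy of either level is a separate matter.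

For this pair the rule is off by 0.5 kcal/mol, a miss within the 0.6 kcal/mol that covers eight pairs in ten; the chloro member stays the lower member, at M06-2X/def2-TZVP and at ωB97M-V/def2-TZVP.

How often such an estimate holds was counted on some computed cases of the class; for further cases it may hold less often.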